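`FC(F)(F)[C:7]#[N+:6][S-:5].N#CC[N:4]=[CH2:1]>>N#CC[N:4]1[C:7](C(F)(F)F)=[N:6][S:5][CH2:1]1`

`[CH:7]#[N+:6][S-:5].N#CC[N:4]=[CH2:1]>>N#CC[N:4]1[CH:7]=[N:6][S:5][CH2:1]1`

Taken from left to right as drawn, the one reaction is a 1,3-dipolar cycloaddition of a nitrile sulfide to an imine and so is the other.

One change separates the two structures: C7 bears a trifluoromethyl group in the trifluoromethyl member and a hydrogen atom in the hydrogen member. Left-hand side, both reactions: two separate molecules. One is the nitrile sulfide, a chain C7, N6, S5 with a formal plus charge on N6 and a formal minus charge on S5. The other is the imine, identical in both members, with a double bond between the methylene carbon C1 and N4 and a cyanomethyl group on N4. Right-hand side, both reactions: one neutral molecule. It contains a five-membered ring. Going round that ring: N4, C7, N6, S5, C1, then back to N4. Two bonds form, C7-N4 and S5-C1. N4-C1 drops to a single bond. C7-N6 is a triple bond on the left-hand side and a double bond on the right-hand side. Both formal charges are gone. Now the changed group: it sits directly on C7 on each side, and C7 is an atom whose bonds change. On the left-hand side C7 is the end of the chain, bonded to N6; on the right-hand side C7 is a ring atom between N4 and N6, and the group stands on the ring there.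

Only the level changes; the reaction energies stay electronic and in the gas phase; one definition serves both members: right-hand side less left-hand side, taken between the separate, relaxed molecules of the two sides; lower means more negative or less positive, and a lower member is named only where the two differ by more than 1.0 kcal/mol; the structures of reactants and products were optimised once, at B3LYP-D3(BJ)/def2-SVP, and both levels use them.

At B3LYP-D3(BJ)/def2-SVP the reaction energy of the trifluoromethyl member is -51.3 kcal/mol and that of the hydrogen member -46.4 kcal/mol; the difference comes to 4.9 kcal/mol, and the lower value belongs to the trifluoromethyl member.

For the reaction energy at ωB97M-V/def2-TZVP the calculation returns -57.3 kcal/mol for the trifluoromethyl member and -51.0 kcal/mol for the hydrogen member: a difference of 6.3 kcal/mol, and the trifluoromethyl member lies lower.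

On paper, the hydrogen member's reaction forwards and the trifluoromethyl member's backwards add up to an exchange, whose energy is the hydrogen member's reaction energy less the trifluoromethyl member's.

Between B3LYP-D3(BJ)/def2-SVP and ωB97M-V/def2-TZVP the shifts in reaction energy are -6.0 kcal/mol for the trifluoromethyl member, -4.6 kcal/mol for the hydrogen member; with its sign, the difference is +4.9 kcal/mol before and +6.3 kcal/mol after the change, 1.4 kcal/mol apart.

In this class, where 67 pairs of 56 reactions are counted, the median sizes are 5.4 kcal/mol for the shift of a reaction energy and 0.7 kcal/mol for the change of a difference; in eight pairs out of ten the change stays at 1.4 kcal/mol or less; ranking is possible at B3LYP-D3(BJ)/def2-SVP for 51 pairs: at ωB97M-V/def2-TZVP the ranking comes out the same in 49, opposite in none, too close to call in 2; this pair was itself counted.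

If the pair is a new one of this class, the difference at B3LYP-D3(BJ)/def2-SVP is kept as the estimate at ωB97M-V/def2-TZVP, with 1.4 kcal/mol either way covering eight cases out of ten; of the 51 ranked pairs the ranking survives in 49; the 0.7 kcal/mol of a difference compares with 5.4 kcal/mol for a reaction energy on its own: at least double; what is measured is the change of level, not the error of either level.

This pair's own difference changes by 1.4 kcal/mol between the two settings, within the rule's 1.4 kcal/mol; at B3LYP-D3(BJ)/def2-SVP as at ωB97M-V/def2-TZVP, the lower reaction energy belongs to the trifluoromethyl member.

How often such an estimate holds was counted on some computed cases of the class; for further cases it may hold less often.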